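`C[C:7]([CH3:2])=[C:4](C)[C:9](C1CC1)=[O:1]>>C[C:7](=[CH2:2])/[C:4](C)=[C:9](/C1CC1)[OH:1]`

`C[C:7]([CH3:2])=[C:4](C)[C:9](C#N)=[O:1]>>C[C:7](=[CH2:2])/[C:4](C)=[C:9](/C#N)[OH:1]`

One class holds both reactions shown: taken from left to right as drawn, either one is a [1,5] sigmatropic shift of hydrogen from a methyl group, cis to the carbonyl group, to the oxygen of an enone or enal, giving a dienol.

Single change between the two structures: the group on C9, a cyclopropyl ring in the cyclopropyl member and a cyano group in the cyano member. The rest of the drawing is common to both, so one description does for the pair. Left-hand side: an enone, with O1 double-bonded to C9, C9 singly bonded to C4, C4 double-bonded to C7, and on C7 the methyl carbon C2 that holds H2. Right-hand side: a dienol, with the former H2 now on O1 and C2 a methylene end. Bond changes as drawn: H2-O1 forms and H2-C2 breaks. C2-C7 rises to a double bond. C4-C9 rises to a double bond. C7-C4 drops to a single bond. C9-O1 drops to a single bond. The changed group sits directly on C9 on both sides, so it stands on an atom whose bonds change. On the left it is attached to the carbonyl carbon; on the right, to the carbon that carries the hydroxyl oxygen O1 and the double bond to C4. Counting along the chain from C9 gives C4, C7, C2: O1 is one bond from C9, and C2 is three bonds from it. The bond joining the group to C9 is drawn alike on both sides, and so are the bonds inside the group.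

Only the medium changes; the reaction energies stay electronic and at B3LYP-D3(BJ)/def2-SVP; for both members the reaction energy is taken between the reactant and the product, each at its lowest located minimum, right-hand side less left-hand side; the structures of reactants and products were optimised once, in the gas phase, and both media use them; which member has the lower, that is the more negative, reaction energy is said only for differences above 1.0 kcal/mol. The reaction energies in the gas phase are 12.1 kcal/mol (the cyclopropyl member) and 7.3 kcal/mol (the cyano member), so that the cyano member lies 4.8 kcal/mol lower. In a conductor-like polarizable continuum model of acetonitrile the cyclopropyl member shows a reaction energy of 13.2 kcal/mol, the cyano member one of 6.7 kcal/mol; the difference comes to 6.5 kcal/mol, and the lower value belongs to the cyano member. Subtracting the cyclopropyl member's reaction energy from the cyano member's gives the energy of a formal exchange: the cyano member's reaction forwards, the cyclopropyl member's backwards. On going from the gas phase to the conductor-like model of acetonitrile the reaction energy of the cyclopropyl member shifts by +1.1 kcal/mol, the one of the cyano member by -0.6 kcal/mol; the difference was -4.8 kcal/mol and becomes -6.5 kcal/mol: a change of 1.7 kcal/mol. In this class, where 148 pairs of 120 reactions are counted, this change of medium shifts a reaction energy by 1.1 kcal/mol and the difference within a pair by 0.3 kcal/mol, median sizes; in eight pairs out of ten the difference changes by at most 0.7 kcal/mol; of 89 pairs with a lower member in the gas phase, that member is still the lower in the conductor-like model of acetonitrile in 85, the other one in none, and the call is too close in 4; the pairs counted for the class include this pair. For one more pair from the class, take the difference as it stands in the gas phase and use that value in the conductor-like model of acetonitrile: eight pairs out of ten stay within 0.7 kcal/mol; of the 89 ranked pairs the ranking survives in 85; a difference changes by 0.3 kcal/mol in the median, a reaction energy on its own shifts by 1.1 kcal/mol: at least twice as much; agreement between the two settings is counted; the accuracy of the continuum model is a separate matter. For this pair the rule is off by 1.7 kcal/mol, a miss outside the 0.7 kcal/mol that covers eight pairs in ten; the ranking is the same both times: the cyano member lies lower in the gas phase and in the conductor-like model of acetonitrile.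

How often such an estimate holds was counted on some computed cases of the class; for further cases it may hold less often.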